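`COc1ccc([C:3]2=[C:8](C)[CH2:9]C[CH2:6]2)cc1`

Reading a ring like this one, I start with what hangs on it. The ring has five members. C3 carries a para-methoxyphenyl group, C8 carries a methyl group, and those two carbons share the double bond of the starting material `COc1ccc([C:3]2=[C:8](C)[CH2:9]C[CH2:6]2)cc1`. C6 sits next to C3 and C9 sits next to C8. Each of C6 and C9 is a ring methylene, and a further ring methylene joins them. H6 is one of the hydrogens on C6, and H9 is one of the hydrogens on C9. The step with all its labels is `COc1ccc([C:3]2=[C:8](C)[CH2:9]C[CH2:6]2)cc1>>COc1ccc([C:3]2=[CH:6]C[CH:9]=[C:8]2C)cc1.[H][H]`.

The step drawn here, read from left to right, is a loss of dihydrogen from a five-membered ring (a 1,4-elimination across the ring).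

H9-H6 forms, H9-C9 breaks and C6-H6 breaks. C3-C6 rises to a double bond, C9-C8 rises to a double bond, and C8-C3 drops to a single bond. The product ring `COc1ccc([C:3]2=[CH:6]C[CH:9]=[C:8]2C)cc1` keeps the para-methoxyphenyl group on C3 and the methyl group on C8, and H6 and H9 leave as `[H][H]`.

The forecaster reasoned that the new diene would give no large payback for two lost carbon-hydrogen bonds, so the step should run uphill. The forecaster judged the height of the barrier from that cost. The forecaster reasoned that an uphill step should have a transition state resembling the products, and it expected that transition state to be late. The forecaster reasoned that one cyclic flow of electrons would couple H9-C9 and C6-H6, so both should change together along a path of one stage.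

Now to the calculation. Unless something else is named, an energy here is an electronic energy at B3LYP-D3(BJ)/def2-SVP in the gas phase and a barrier is counted from the minimum at the reactant end of the path. Charges are IAO charges and bond orders are Wiberg bond orders in the IAO basis.

Take H6 and H9: at 8% of the stretch of the path in which the bonds change, the electronic energy at B3LYP-D3(BJ)/def2-SVP in the gas phase is 31.8 kcal/mol above the minimum at the reactant end of the path, with H9-H6 at 1.51 Å (bond order 0.06), H9-C9 at 1.24 Å (0.84), C6-H6 at 1.23 Å (0.85).

Where does the transition state lie? The blind forecast that the transition state would be late does not hold: judged by how far the bond changes have come at the transition state, 55% on average (under 40% early, over 60% late), the transition state is central; the per cent of the stretch says where it lies on the way, which is another measure.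

How high is that saddle point? The calculation arrives at a barrier of 64.6 kcal/mol at ωB97M-V/def2-TZVP//B3LYP-D3(BJ)/def2-SVP in the gas phase, in electronic energy, above the minimum at the reactant end of the path. Beside it stands a barrier of 60.9 kcal/mol at B3LYP-D3(BJ)/def2-SVP in the gas phase, in electronic energy, above the minimum at the reactant end of the path. The blind forecast of 62.0 kcal/mol for the barrier in electronic energy above the minimum at the reactant end of the path at B3LYP-D3(BJ)/def2-SVP in the gas phase came out 1.1 kcal/mol too high, which counts as a hit.

Do H9-C9 and C6-H6 change together or one after the other? The blind forecast that the two bonds would change together along the path holds: along the path H9-C9 and C6-H6 change together. On the saddle point itself, at the transition state, H9-C9 and C6-H6 are about equally far along. H9-C9 reaches half of its change at 36% of the stretch of the path in which the bonds change, and C6-H6 reaches half of its change at 37% of that stretch. As for the shape of the path, the blind forecast that the path would run in one stage holds: along the path the bonds change in one stage.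

Now take H9-H6 once more: at 49% of the stretch of the path in which the bonds change, the electronic energy at B3LYP-D3(BJ)/def2-SVP in the gas phase is 59.8 kcal/mol above the minimum at the reactant end of the path, with H9-H6 at 0.91 Å (bond order 0.62), H9-C9 at 1.68 Å (0.27), C6-H6 at 1.66 Å (0.28).

The path goes on beyond the point at 49% of that stretch: the energy there is still 27.9 kcal/mol above the minimum at the product end of the path.

The step carries a reaction energy of 31.9 kcal/mol at B3LYP-D3(BJ)/def2-SVP in the gas phase, in electronic energy, between the minima at the two ends of the path.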